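The forecaster had the structures, the bonds that change, the level and the medium in front of it, and it had no number from the calculation. That is the position of a chemist looking at a drawn scheme before anybody has touched a computer.

The reaction as drawn is `Clc1ccccc1/[CH:8]=[S+:5]/[O-:1].CS[CH:2]=[CH2:6]>>CS[C@H:2]1[O:1][S:5][C@@H:8](c2ccccc2Cl)[CH2:6]1`.

As drawn, from left to right, this step is a 1,3-dipolar cycloaddition of a sulfine (a thiocarbonyl oxide) to an alkene.

Partner A is `[O-:1]/[S+:5]=[CH:8]/c1ccccc1Cl`, which bears O1, S5 and C8, and partner B is `[CH2:6]=[CH:2]SC`, which bears C2 and C6.

Reading along partner A, the chain runs O1, S5, C8. O1 carries the negative formal charge and S5 the positive one, while C8 carries the chlorophenyl ring and a double bond to S5. In partner B the methylthio group sits on C2, and C6 is the bare methylene end of the double bond. Two bonds form, C8-C6 and O1-C2, and the product is a five-membered ring holding O1, S5, C8, C6 and C2. In the drawing, C8-S5 drops to a single bond and C6-C2 drops to a single bond.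

The forecaster reasoned that the methylthio group would act as a strong pi donor, and it thought that C6 would then be the nucleophilic end of the alkene. C2 should be able to carry positive charge during the approach. The forecaster judged C8 to be the electrophilic end of the dipole and O1 its nucleophilic end. C6 should therefore reach toward C8 first, and O1 should close onto C2 from a greater distance. The forecaster expected a clearly shorter C8-C6 and a noticeably stretched O1-C2 at the transition state. The forecaster argued that a partial cation on C2 would need little help from the incoming oxygen. The forecaster inferred a figure for the barrier from the pairing of this dipole with a donor alkene, and it assumed that the complex would already bring the partners close. With one bond fairly advanced and the other still long, the transition state should sit between early and late, and the forecaster concluded that it would be central.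

Now the calculation. At the transition state the reacting atoms form a ring of five atoms, in the endo arrangement, with methylthio as the reference group. The optimised saddle point has a C8-C6 distance of 2.00 Å at the transition state. The forecast of 2.18 Å for C8-C6 is 0.18 Å longer than the calculated value. At the other end of the closing ring, the same structure has an O1-C2 distance of 2.52 Å. The forecast of 2.55 Å for O1-C2 is 0.03 Å longer than the calculated value and counts as a hit. The finished ring has a C8-C6 distance of 1.55 Å at the product end of the path and an O1-C2 distance of 1.41 Å.

Distances alone tell a bench chemist only part of the story, so bonding comes next. The charges are IAO charges and the bond orders are of Wiberg's kind, in the IAO basis, at B3LYP-D3(BJ)/def2-SVP. The two new bonds stand at a C8-C6 bond order of 0.52 at the transition state and an O1-C2 bond order of 0.20. The bonds already present in the partners carry a C8-S5 bond order of 1.18, a C6-C2 bond order of 1.42 and an O1-S5 bond order of 1.14. On average the two forming bonds stand at 36% of their change in bond order. The saddle point also has a synchronicity of 0.56 at the transition state. The blind forecast that the transition state would be central does not hold: this is an early transition state.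

What remains is the energy of the step. For these numbers, the level is ωB97M-V/def2-TZVP//B3LYP-D3(BJ)/def2-SVP in the gas phase and the energies are given in electronic energy, unless something else is named; a barrier is counted from the complex of the two partners. Between the two partners, partner A has taken up 0.23 e of charge at the transition state, and partner B has given up 0.23 e of charge at the transition state. Bending each molecule into its saddle-point shape has a price, and the electronic distortion energy of partner B at B3LYP-D3(BJ)/def2-SVP in the gas phase, 10.0 kcal/mol, is smaller than that of partner A, 15.6 kcal/mol. Across the gap between the two bent molecules the calculation has an electronic interaction energy of -27.3 kcal/mol between the two distorted partners at the transition state at B3LYP-D3(BJ)/def2-SVP in the gas phase. Over the whole step, from one end of the path to the other, it has a -29.7 kcal/mol reaction energy in electronic energy between the minima at the two ends of the path at ωB97M-V/def2-TZVP//B3LYP-D3(BJ)/def2-SVP in the gas phase.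

The last question is the height of the climb. With the saddle point and the minima on both sides kept as optimised at B3LYP-D3(BJ)/def2-SVP, the barrier in electronic energy above the complex of the two partners in the gas phase comes to 10.9 kcal/mol at B3LYP-D3(BJ)/def2-SVP, 11.9 kcal/mol at B3LYP/6-31G(d), 16.3 kcal/mol at M06-2X/def2-TZVP, 12.5 kcal/mol at PBE0-D3(BJ)/def2-TZVP and 16.3 kcal/mol at ωB97M-V/def2-TZVP. The blind forecast of 13.5 kcal/mol for the barrier in electronic energy above the complex of the two partners at ωB97M-V/def2-TZVP//B3LYP-D3(BJ)/def2-SVP in the gas phase lies 2.8 kcal/mol under the calculated value.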